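Start with the structures as drawn: `CO/[CH:5]=[CH:7]/[CH:9]=[CH2:6].O=[N+]([O-])[C:3]1=[CH:2]CCC1>>CO[C@H:5]1[CH:7]=[CH:9][CH2:6][C@@H:2]2CCC[C@:3]12[N+](=O)[O-]`. On the left, C5 carries a methoxy group and C6 is a methylene end, with C7 and C9 between them, each bearing one hydrogen. On the right, C3 carries a nitro group and C2 bears one hydrogen. The double bond C2-C3 lies in a ring of five carbons, and a ring methylene stands next to each of these two atoms.

Reading across the arrow, two bonds form, C6-C2 and C5-C3. C7-C5 drops to a single bond, C6-C9 drops to a single bond, C2-C3 drops to a single bond, and C9-C7 rises to a double bond. The step drawn here, read from left to right, is a Diels-Alder reaction. The group on the reacting carbon of the ring sits under the diene's two inner atoms, and the ring that holds the reacting double bond points away from them.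

How high is the barrier of this step? One saddle point can be quoted as several numbers, all correct, so which kind of energy is meant, and counted from where?

Take the bare electronic energy. In what follows, energies are given in electronic energy at ωB97M-V/def2-TZVP//B3LYP-D3(BJ)/def2-SVP in the gas phase and a barrier is counted from the separated molecules, unless something else is named. The calculation finds a barrier of 12.2 kcal/mol in electronic energy above the separated molecules at ωB97M-V/def2-TZVP//B3LYP-D3(BJ)/def2-SVP in the gas phase.

What do the nuclear terms make of that number? With the zero-point term included, the step has a barrier of 14.3 kcal/mol in electronic energy with zero-point energy above the separated molecules at ωB97M-V/def2-TZVP//B3LYP-D3(BJ)/def2-SVP in the gas phase. The next kind brings a barrier of 13.3 kcal/mol in enthalpy above the separated molecules at ωB97M-V/def2-TZVP//B3LYP-D3(BJ)/def2-SVP in the gas phase.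

What about free energy? The free energy of activation is the difference in free energy between the transition state and the chosen starting point, at a given temperature and standard state. Computed with harmonic modes, the step has a barrier of 28.7 kcal/mol in free energy (harmonic, 1 atm) above the separated molecules at ωB97M-V/def2-TZVP//B3LYP-D3(BJ)/def2-SVP in the gas phase.

Does the treatment of low modes matter? Their treatment after Grimme gives a barrier of 29.0 kcal/mol in free energy (low modes after Grimme, 1 atm) above the separated molecules at ωB97M-V/def2-TZVP//B3LYP-D3(BJ)/def2-SVP in the gas phase.

And the standard state? Changing it in the harmonic treatment gives a barrier of 26.9 kcal/mol in free energy (harmonic, 1 M) above the separated molecules at ωB97M-V/def2-TZVP//B3LYP-D3(BJ)/def2-SVP in the gas phase. The same change with the Grimme treatment gives a barrier of 27.1 kcal/mol in free energy (low modes after Grimme, 1 M) above the separated molecules at ωB97M-V/def2-TZVP//B3LYP-D3(BJ)/def2-SVP in the gas phase.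

Every barrier so far starts from the separated molecules. The two partners also form a complex, and that minimum is a starting point of its own. How far apart do the two zeros lie? Counted from the complex of the two partners the barrier in electronic energy at B3LYP-D3(BJ)/def2-SVP in the gas phase is 7.5 kcal/mol higher than counted from the separated molecules. Keep basis-set superposition in mind: with a double-zeta basis, partners that sit close use each other's basis functions, so the complex and the saddle point both come out a few kcal/mol too low relative to the separated molecules.

What does the count from the complex give? The saddle point now has a barrier of 16.3 kcal/mol in electronic energy above the complex of the two partners at ωB97M-V/def2-TZVP//B3LYP-D3(BJ)/def2-SVP in the gas phase. In the free-energy count with the harmonic treatment, the calculation has a barrier of 20.5 kcal/mol in free energy (harmonic, 1 M) above the complex of the two partners at ωB97M-V/def2-TZVP//B3LYP-D3(BJ)/def2-SVP in the gas phase.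

Where does the step lead? The path shows a reaction energy that comes to -27.3 kcal/mol in electronic energy between the minima at the two ends of the path at B3LYP-D3(BJ)/def2-SVP in the gas phase. The step has a reaction energy that comes to -32.5 kcal/mol in electronic energy between the minima at the two ends of the path at ωB97M-V/def2-TZVP//B3LYP-D3(BJ)/def2-SVP in the gas phase.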